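Shown only `CC[N:5](/[CH:6]=[N:4]/C1CCC1)[C:3](C)=O>>CC/[N:5]=[CH:6]/[N:4](C1CCC1)[C:3](C)=O`, the forecaster pictured the acetyl group moving from N5 to N4 within one molecule, through a cyclic transition state with C3 bonded to both nitrogens.

The step drawn here, read from left to right, is a 1,3-shift of an acyl group between the two nitrogens of an amidine.

Read from the drawing, C3 carries a methyl group and a carbonyl oxygen, and in the reactant it is bonded to N5. N5 also bears the ethyl group and is joined to C6, which is double-bonded to N4, and N4 bears the cyclobutyl ring. On the right of the arrow, C3 stands on N4, the cyclobutyl ring stays on N4, and C6 is double-bonded to N5. C3-N4 forms and C3-N5 breaks in the same step, while N5-C6 rises to a double bond and C6-N4 drops to a single bond.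

The forecaster reasoned that the acyl carbon would become briefly tetrahedral at the saddle point, with both nitrogens attached. The forecaster argued that the imine-type nitrogen N4 had a lone pair poised to attack C3, which should make the approach easy. The forecaster expected the carbonyl oxygen to bear extra negative character there, and it thought that this would stabilise the tetrahedral arrangement. The forecaster reasoned that two costs would stand against this: the tight cyclic arrangement itself and the loss of amide conjugation at N5. The forecaster concluded that these costs would set the height of the barrier.

For the shape of the saddle point, the forecaster reasoned that the ethyl group on N5 and the cyclobutyl group on N4 were both simple alkyl groups, so that the two nitrogens should be electronically similar and the step should lie close to thermoneutral. The forecaster concluded that the transition state should then be essentially symmetric, with C3-N4 and C3-N5 of similar length. Its position along the path would be central.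

The calculation now takes over, and its terms come before its numbers. The level is ωB97M-V/def2-TZVP//B3LYP-D3(BJ)/def2-SVP in the gas phase, the energies are given in electronic energy and a barrier is counted from the minimum at the reactant end of the path, unless something else is named. How high the saddle point stands is the question to settle next. The barrier in electronic energy above the minimum at the reactant end of the path in the gas phase, always with the saddle point and the minima on both sides as optimised at B3LYP-D3(BJ)/def2-SVP, comes to 37.9 kcal/mol at B3LYP-D3(BJ)/def2-SVP, 38.2 kcal/mol at B3LYP-D3(BJ)/6-31G(d), 37.0 kcal/mol at ωB97X-D/6-311+G(d,p), 37.4 kcal/mol at ωB97X-D/def2-TZVP and 38.3 kcal/mol at ωB97M-V/def2-TZVP. The blind forecast of 28.0 kcal/mol for the barrier in electronic energy above the minimum at the reactant end of the path at ωB97M-V/def2-TZVP//B3LYP-D3(BJ)/def2-SVP in the gas phase was 10.3 kcal/mol too low. The step as a whole comes with a 2.9 kcal/mol reaction energy between the minima at the two ends of the path, in electronic energy at ωB97M-V/def2-TZVP//B3LYP-D3(BJ)/def2-SVP in the gas phase.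

Next comes the geometry around C3, starting with the bond that forms. The path finishes with C3-N4 measuring 1.41 Å at the product end of the path, and the transition state has C3-N4 measuring 1.77 Å at the transition state. The forecast of 1.95 Å for C3-N4 was 0.18 Å too long. On the other side of C3, the path opens with C3-N5 measuring 1.41 Å at the reactant end of the path, which gives way to C3-N5 measuring 1.71 Å at the transition state. The forecast of 1.95 Å for C3-N5 was 0.24 Å too long. Set side by side, C3-N5 at the transition state, 1.71 Å, is shorter than C3-N4, 1.77 Å.

The next question is how far each bond has come, and what the atoms at the centre of the shift carry meanwhile. By bond order is meant the Wiberg bond order in the IAO basis, by charge the IAO charge, at B3LYP-D3(BJ)/def2-SVP. Each charge is best read against its value in the reactant. For the migrating carbon, the path goes from a charge of 0.43 e on C3 at the reactant end of the path to a charge of 0.45 e on C3 at the transition state. The nitrogen that receives the acetyl group passes from a charge of -0.33 e on N4 at the reactant end of the path to a charge of -0.25 e on N4 at the transition state. The nitrogen that gives it up passes from a charge of -0.17 e on N5 at the reactant end of the path to a charge of -0.23 e on N5 at the transition state.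

Now the bonds themselves. The transition state carries a C3-N4 bond order of 0.55 and a C3-N5 bond order of 0.60. The amidine unit has its own two bonds to watch, and there the transition state carries an N5-C6 bond order of 1.45 and a C6-N4 bond order of 1.46. How far has each of the two bonds at C3 travelled? C3-N4 has covered 49% of the way to its product bond order, and C3-N5 has covered 46% of the way to its product bond order. On average the two forming and breaking bonds stand at 47% of their change in bond order. At the transition state, C3-N4 and C3-N5 are about equally far along, with a synchronicity of 0.97 at the transition state. The blind forecast that the transition state would be central holds: this is a central transition state.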